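The bonds that change stand in this step, `c1ccc(-c2ccc3[c:2]([C:5](=[O:6])[O-:7])[n:4][o:1][c:8]3c2)nc1>>[O:6]=[C:5]=[O:7].c1ccc(-c2ccc([C:2]#[N:4])[c:8]([O-:1])c2)nc1`: C5-C2 breaks and N4-O1 breaks. Every pair of atoms bonded on the right is already bonded on the left. C5 parts from the ring carbon C2 and keeps O6 and O7 as carbon dioxide. O7-C5 rises to a double bond. C2-N4 ends as the triple bond of the cyano group. The negative charge is drawn on O7 at the left and on O1 at the right, where O1 stays on C8. The pyridine ring is drawn alike on both sides.

As drawn, from left to right, this step is a Kemp decarboxylation, in which a 1,2-benzisoxazole-3-carboxylate loses carbon dioxide as the N-O bond breaks, drawn as one step.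

How high is the saddle point between these two ends? And when we say the barrier, which of its several numbers do we mean?

The setting, unless another is named: electronic energy, ωB97M-V/def2-TZVP//B3LYP-D3(BJ)/ma-def2-SVP (with p functions on hydrogen), a conductor-like polarizable continuum model of acetonitrile, with a barrier measured from the minimum at the reactant end of the path; the geometries were optimised in that medium too.

We start from the bare electronic energy, where the saddle point has a barrier that comes to 28.4 kcal/mol in electronic energy above the minimum at the reactant end of the path at ωB97M-V/def2-TZVP//B3LYP-D3(BJ)/ma-def2-SVP (with p functions on hydrogen) in a conductor-like polarizable continuum model of acetonitrile. One kind of energy on, zero-point energy comes in, and we write down a barrier that comes to 25.5 kcal/mol in electronic energy with zero-point energy above the minimum at the reactant end of the path at ωB97M-V/def2-TZVP//B3LYP-D3(BJ)/ma-def2-SVP (with p functions on hydrogen) in a conductor-like polarizable continuum model of acetonitrile. The next rung is enthalpy, with a barrier that comes to 26.0 kcal/mol in enthalpy above the minimum at the reactant end of the path at ωB97M-V/def2-TZVP//B3LYP-D3(BJ)/ma-def2-SVP (with p functions on hydrogen) in a conductor-like polarizable continuum model of acetonitrile.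

The rung above that is the thermodynamic cost of carrying the reactant up to the saddle point, the quantity that enters the rate constant of the step. In its harmonic form the calculation has a barrier that comes to 25.1 kcal/mol in free energy (harmonic, 1 atm) above the minimum at the reactant end of the path at ωB97M-V/def2-TZVP//B3LYP-D3(BJ)/ma-def2-SVP (with p functions on hydrogen) in a conductor-like polarizable continuum model of acetonitrile. What do the treatment of the low modes and the standard state do to that number? With both choices made, we arrive at a barrier that comes to 25.1 kcal/mol in free energy (low modes after Grimme, 1 M) above the minimum at the reactant end of the path at ωB97M-V/def2-TZVP//B3LYP-D3(BJ)/ma-def2-SVP (with p functions on hydrogen) in a conductor-like polarizable continuum model of acetonitrile.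

Now we hold the structures still and change only the electronic method. With the saddle point and the minima on both sides kept as optimised at B3LYP-D3(BJ)/ma-def2-SVP (with p functions on hydrogen), the barrier in electronic energy above the minimum at the reactant end of the path in a conductor-like polarizable continuum model of acetonitrile comes to 20.7 kcal/mol at B3LYP-D3(BJ)/ma-def2-SVP (with p functions on hydrogen), 17.8 kcal/mol at B3LYP-D3(BJ)/def2-TZVP, 24.9 kcal/mol at PBE0-D3(BJ)/def2-TZVP and 28.4 kcal/mol at ωB97M-V/def2-TZVP.

Last comes the continuum. What does switching it on do to the barrier? Going from the gas phase to a conductor-like polarizable continuum model of acetonitrile at B3LYP-D3(BJ)/ma-def2-SVP (with p functions on hydrogen), both on the geometries optimised in a conductor-like polarizable continuum model of acetonitrile, in electronic energy, raises the barrier, counted from the minimum at the reactant end of the path, by 12.6 kcal/mol.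

Where does the step lead? The path ends with a -24.6 kcal/mol reaction energy in electronic energy between the minima at the two ends of the path at ωB97M-V/def2-TZVP//B3LYP-D3(BJ)/ma-def2-SVP (with p functions on hydrogen) in a conductor-like polarizable continuum model of acetonitrile. The step also carries a -23.1 kcal/mol reaction energy in electronic energy between the minima at the two ends of the path at B3LYP-D3(BJ)/ma-def2-SVP (with p functions on hydrogen) in a conductor-like polarizable continuum model of acetonitrile.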